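Notes to self, one step, one saddle point, several levels: `Fc1ccc([C:6]#[N+:9][O-:8])cc1.Cl[CH:3]=[CH2:7]>>Fc1ccc([C:6]2=[N:9][O:8][CH2:7][C@@H:3]2Cl)cc1`.

Left side first: C6 carries a phenyl ring with fluorine para to it, N9 sits next to C6, and O8 hangs on N9 with the formal negative charge, while N9 holds the formal positive one. On the alkene, chlorine sits on C3 and C7 is a methylene end. On the right, C6-C3 and O8-C7 are new bonds, so C6, N9, O8, C7 and C3 make up a five-membered ring as drawn. C3-C7 drops to a single bond, and C6-N9 is drawn triple on the left and double on the right. Chlorine stays on C3, now a ring carbon bonded to C6. As drawn, from left to right, this step is a 1,3-dipolar cycloaddition of a nitrile oxide to an alkene.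

The saddle point and the minima on both sides were optimised at B3LYP-D3(BJ)/def2-SVP in the gas phase; at the saddle point the reacting atoms form a ring of five atoms. Every other level here is a single point on those structures. Open questions: how high is the barrier over the separated molecules, and how far does that number differ from level to level? And how far does the reaction energy differ?

As a convention for these notes, unless the sentence names something else, read every energy as electronic energy at B3LYP-D3(BJ)/def2-SVP in the gas phase and every barrier as measured from the separated molecules.

Shifts come before barriers, each counted from the geometry's own level. Two levels keep the basis set of that level. Of these, set against B3LYP-D3(BJ)/def2-SVP, PBE0-D3(BJ)/def2-SVP//B3LYP-D3(BJ)/def2-SVP moves the barrier, counted from the separated molecules, by 0.4 kcal/mol: the two values count as about the same; both barriers are in electronic energy in the gas phase. Next, set against B3LYP-D3(BJ)/def2-SVP, ωB97X-D/def2-SVP//B3LYP-D3(BJ)/def2-SVP raises the barrier, counted from the separated molecules, by 4.4 kcal/mol; both barriers are in electronic energy in the gas phase. Now a pair sharing one functional, taken basis set by basis set. In that pair, set against B3LYP-D3(BJ)/def2-SVP, M06-2X/6-31G(d)//B3LYP-D3(BJ)/def2-SVP raises the barrier, counted from the separated molecules, by 4.3 kcal/mol; both barriers are in electronic energy in the gas phase. For its partner, set against B3LYP-D3(BJ)/def2-SVP, M06-2X/6-311+G(d,p)//B3LYP-D3(BJ)/def2-SVP raises the barrier, counted from the separated molecules, by 5.8 kcal/mol; both barriers are in electronic energy in the gas phase. And for the one level left, set against B3LYP-D3(BJ)/def2-SVP, ωB97M-V/def2-TZVP//B3LYP-D3(BJ)/def2-SVP raises the barrier, counted from the separated molecules, by 5.2 kcal/mol; both barriers are in electronic energy in the gas phase.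

Now the barriers, in that same order of levels. The geometry's own level starts the row, with a barrier that comes to 10.3 kcal/mol in electronic energy above the separated molecules at B3LYP-D3(BJ)/def2-SVP in the gas phase. The calculation then has a barrier that comes to 10.7 kcal/mol in electronic energy above the separated molecules at PBE0-D3(BJ)/def2-SVP//B3LYP-D3(BJ)/def2-SVP in the gas phase. Third in the row is a barrier that comes to 14.7 kcal/mol in electronic energy above the separated molecules at ωB97X-D/def2-SVP//B3LYP-D3(BJ)/def2-SVP in the gas phase. The pair's first member gives a barrier that comes to 14.6 kcal/mol in electronic energy above the separated molecules at M06-2X/6-31G(d)//B3LYP-D3(BJ)/def2-SVP in the gas phase. Its second gives a barrier that comes to 16.1 kcal/mol in electronic energy above the separated molecules at M06-2X/6-311+G(d,p)//B3LYP-D3(BJ)/def2-SVP in the gas phase. The row closes with a barrier that comes to 15.5 kcal/mol in electronic energy above the separated molecules at ωB97M-V/def2-TZVP//B3LYP-D3(BJ)/def2-SVP in the gas phase.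

Then the two ends of the step, along the same row. The geometry's own level has a -43.5 kcal/mol reaction energy in electronic energy between the separate, relaxed molecules of the two sides at B3LYP-D3(BJ)/def2-SVP in the gas phase. Then comes a -49.5 kcal/mol reaction energy in electronic energy between the separate, relaxed molecules of the two sides at PBE0-D3(BJ)/def2-SVP//B3LYP-D3(BJ)/def2-SVP in the gas phase. After that stands a -48.6 kcal/mol reaction energy in electronic energy between the separate, relaxed molecules of the two sides at ωB97X-D/def2-SVP//B3LYP-D3(BJ)/def2-SVP in the gas phase. The pair opens with a -52.0 kcal/mol reaction energy in electronic energy between the separate, relaxed molecules of the two sides at M06-2X/6-31G(d)//B3LYP-D3(BJ)/def2-SVP in the gas phase. Its second member has a -48.1 kcal/mol reaction energy in electronic energy between the separate, relaxed molecules of the two sides at M06-2X/6-311+G(d,p)//B3LYP-D3(BJ)/def2-SVP in the gas phase. Closing the row is a -48.8 kcal/mol reaction energy in electronic energy between the separate, relaxed molecules of the two sides at ωB97M-V/def2-TZVP//B3LYP-D3(BJ)/def2-SVP in the gas phase.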